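`[CH2:4]=[NH+:6][CH2-:2].[CH4:8]`

Notes to self on the bond bookkeeping, done carefully. Two bonds have to be made and one has to go: C2-C8 forms, C4-H8 forms, and C8-H8 breaks. The whole thing with labels is `[CH2:4]=[NH+:6][CH2-:2].[CH4:8]>>[CH3:4][NH:6][CH2:2][CH3:8]`.

The two partners are `[CH2:4]=[NH+:6][CH2-:2]` and `[CH4:8]`. In the three-atom partner N6 sits in the middle with a formal positive charge, C4 is drawn with a double bond to it, and C2 is the methylene end carrying the formal negative charge. The other partner is methane, with H8 picked out as the hydrogen that moves and C8 as its carbon. The product is `[CH3:4][NH:6][CH2:2][CH3:8]`, an open chain. H8 ends up on C4, which becomes a methyl group, and C8 ends up on C2, which gives the ethyl group on nitrogen. In the drawing C4-N6 drops to a single bond, and the formal charges are gone.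

Count the atoms that take part: C2, N6, C4, H8, C8. Joined up through the two new bonds, they close a ring of five atoms at the transition state. The product keeps no ring, as C8 and H8 are parted by then.

Questions to carry along the path. Where in the stretch of bond changes does the transition state lie? How high is it? Do the three bond changes come in one go or in separate phases? And at the top, which of the two new bonds has come further?

Conventions, once: by bond order is meant the Wiberg bond order in the IAO basis, by charge the IAO charge. Also, energies are given in electronic energy at B3LYP-D3(BJ)/def2-SVP in the gas phase, unless something else is named, and a barrier is counted from the complex of the two partners.

Start with the top of the path, looking at H8 between its two carbons and at the gap from C2 to C8. The calculation gives this location: the transition state lies at 38% of the stretch of the path in which the bonds change. By the overall measure, judged by how far the bond changes have come, the transition state is central. For the height the calculation gives a barrier of 35.8 kcal/mol in electronic energy above the complex of the two partners at B3LYP-D3(BJ)/def2-SVP in the gas phase. A single point on the same geometry gives a barrier of 37.7 kcal/mol in electronic energy above the complex of the two partners at ωB97M-V/def2-TZVP//B3LYP-D3(BJ)/def2-SVP in the gas phase.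

Now the two new bonds against each other at that point. According to the calculation, at the transition state, C2-C8 is less advanced than C4-H8. On the question of phases, along the path the bonds change in one stage.

Next, a point beyond the top. What to look at there is where H8 now stands relative to C4 and C8, and what the carbon-carbon contact is doing. In the calculation, 51% into the stretch of the path in which the bonds change, the electronic energy at B3LYP-D3(BJ)/def2-SVP in the gas phase stands at 30.0 kcal/mol above the complex of the two partners; C2-C8 is 2.48 Å long (bond order 0.61), C4-H8 is 1.14 Å long (0.81), C8-H8 is 1.80 Å long (0.15).

Then move to the product end of the stretch. The hydrogen is worth a glance, but the thing to check is the C2-C8 distance and its bond order, along with where the energy stands relative to the starting complex. The calculation finds that 97% into that stretch the energy stands at -5.7 kcal/mol; C2-C8 is 2.04 Å long (bond order 0.88), C4-H8 is 1.09 Å long (0.94), C8-H8 is 2.22 Å long (0.02).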